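`C=C[N:2]=[N+:1]=[N-:3].CC[C:4]#[C:7]C(=O)OC`

Two new bonds have to be made: N2-C7 forms and N3-C4 forms. They join the azide `C=C[N:2]=[N+:1]=[N-:3]` to the alkyne `CC[C:4]#[C:7]C(=O)OC`. N2 carries the vinyl group, N3 is the terminal nitrogen, and N1 stands between them. On the alkyne, C4 bears the ethyl group and C7 the ester group. The drawn triple bond C7-C4 drops to a ring bond of the product `C=C[n:2]1[n:1][n:3][c:4](CC)[c:7]1C(=O)OC`. No bond of either reactant is broken outright, and the product contains a five-membered ring made of three nitrogen and two carbon atoms.

How high is the saddle point of this step? What does the answer depend on, once the geometry is fixed? A convention comes before any energy: the level is ωB97M-V/def2-TZVP//B3LYP-D3(BJ)/def2-SVP in the gas phase and the energies are given in electronic energy, unless something else is named; a barrier is counted from the separated molecules. Under that convention the calculation gives a barrier in electronic energy above the separated molecules at ωB97M-V/def2-TZVP//B3LYP-D3(BJ)/def2-SVP in the gas phase that comes to 18.1 kcal/mol.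

The kind of energy is varied next. Zero-point energy is the vibrational energy that a molecule keeps even in its lowest quantum state, obtained from its harmonic frequencies. Its inclusion leads to a barrier in electronic energy with zero-point energy above the separated molecules at ωB97M-V/def2-TZVP//B3LYP-D3(BJ)/def2-SVP in the gas phase that comes to 18.6 kcal/mol. With the thermal terms added, the computed value is a barrier in enthalpy above the separated molecules at ωB97M-V/def2-TZVP//B3LYP-D3(BJ)/def2-SVP in the gas phase that comes to 18.4 kcal/mol. The step to free energy is of another size: going from electronic energy to free energy (harmonic, 1 atm) at B3LYP-D3(BJ)/def2-SVP in the gas phase raises the barrier, counted from the separated molecules, by 12.6 kcal/mol. The saddle point then stands at a barrier in free energy (harmonic, 1 atm) above the separated molecules at ωB97M-V/def2-TZVP//B3LYP-D3(BJ)/def2-SVP in the gas phase that comes to 30.8 kcal/mol. A different handling of the low vibrational modes yields a barrier in free energy (low modes after Grimme, 1 atm) above the separated molecules at ωB97M-V/def2-TZVP//B3LYP-D3(BJ)/def2-SVP in the gas phase that comes to 31.7 kcal/mol.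

The level of theory is the second variable, with the structures left untouched. Side by side, with the saddle point and the minima on both sides kept as optimised at B3LYP-D3(BJ)/def2-SVP, the barrier in electronic energy above the separated molecules in the gas phase comes to 11.4 kcal/mol at B3LYP-D3(BJ)/def2-SVP, 17.4 kcal/mol at B3LYP/6-31G(d), 10.9 kcal/mol at B3LYP-D3(BJ)/6-31G(d), 18.0 kcal/mol at M06-2X/6-311+G(d,p) and 18.1 kcal/mol at ωB97M-V/def2-TZVP. Each of these can be set against the geometry's own level. For the first, in electronic energy in the gas phase, the change from B3LYP-D3(BJ)/def2-SVP to B3LYP/6-31G(d)//B3LYP-D3(BJ)/def2-SVP raises the barrier, counted from the separated molecules, by 6.1 kcal/mol. For the second, in electronic energy in the gas phase, the change from B3LYP-D3(BJ)/def2-SVP to B3LYP-D3(BJ)/6-31G(d)//B3LYP-D3(BJ)/def2-SVP moves the barrier, counted from the separated molecules, by 0.5 kcal/mol, which counts as about the same. For the third, in electronic energy in the gas phase, the change from B3LYP-D3(BJ)/def2-SVP to M06-2X/6-311+G(d,p)//B3LYP-D3(BJ)/def2-SVP raises the barrier, counted from the separated molecules, by 6.6 kcal/mol.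

The standard state remains. With the harmonic treatment, the change of standard state results in a barrier in free energy (harmonic, 1 M) above the separated molecules at ωB97M-V/def2-TZVP//B3LYP-D3(BJ)/def2-SVP in the gas phase that comes to 28.9 kcal/mol. With the other treatment of the low modes, the same saddle point has a barrier in free energy (low modes after Grimme, 1 M) above the separated molecules at ωB97M-V/def2-TZVP//B3LYP-D3(BJ)/def2-SVP in the gas phase that comes to 29.8 kcal/mol.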